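How far apart do the two reacting carbons stand at the transition state of the step below, and how high is its barrier? The reaction as drawn is `O=C(O)c1ccc(NCc2ccc(CNc3ccc(C(=O)O)[c:5]c3OC[CH:6]=[CH2:1])cc2)c(O)c1>>O=C(O)c1ccc(NCc2ccc(CNc3ccc(C(=O)O)[c:5]4c3OC[C@H:6]4[CH2:1])cc2)c(O)c1`. The drawing shows an attack of an aryl radical on an allyl group that closes a five-membered ring.

The answer begins with the structures. In the reactant, C5 is the ring carbon that carries neither hydrogen nor substituent, and it is the drawn radical centre. One neighbour of C5 bears the carboxylic acid group, and the other bears the ether oxygen of the allyl group. From that oxygen the chain runs through a methylene group to C6, and C6 is double-bonded to the terminal carbon C1. The rest of the molecule, attached through the nitrogen on the ring, is drawn unchanged on both sides.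

One bond forms, C6-C5, and no drawn bond breaks. C1-C6 becomes a single bond, and in the product C1 is a methylene end that carries the unpaired electron.

Two questions of geometry are open. How long is the new bond at the transition state? And how far has the double bond stretched there?

The optimised transition state has C6-C5 measuring 2.31 Å in the transition state, and the product has C6-C5 measuring 1.53 Å at the product end of the path. For the other bond, the computation yields C1-C6 of length 1.32 Å at the start of the path, C1-C6 at 1.34 Å at the transition state and C1-C6 at 1.49 Å in the path's last minimum.

Now the energies. For these, barriers start from the minimum on the reactant side, as gas-phase electronic energy. The structures and energies stem from OrbMol v2 (a neural network potential).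

How high is the climb to this transition state? The step has a 3.0 kcal/mol barrier. And where does the product lie? The calculation yields a -32.8 kcal/mol reaction energy, between the two end minima. The path started from one initial conformer. The potential aims to copy ωB97M-V in def2-TZVPD.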